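Let us put the step on the board: `CO[c:4]1[cH:8][cH:1]o[cH:6]1.C1COC(C[CH:3]=[O:2])O1>>CO[C:4]1=[CH:8][C@@H:1]2O[C@H:6]1[C@H:3](CC1OCCO1)[O:2]2`. A methoxy group sits on C4 of the five-membered ring. C4 is bonded to C6, one of the two carbons next to the ring oxygen, and C8 links C4 to the other such carbon, C1. In the second molecule, C3 carries the carbonyl oxygen O2, and a methylene joins C3 to a five-membered ring holding two oxygens. Two bonds must form, C6-C3 and C1-O2. C3-O2 drops to a single bond, C4-C8 rises to a double bond, and C6-C4 and C8-C1 drop to single bonds. The transition state is endo, and its reacting atoms form a ring of six atoms.

The step drawn here, read from left to right, is a hetero-Diels-Alder reaction of a diene with a heterodienophile.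

What should we look for from the structures? The forecaster reasoned that the methoxy group on C4 would help the ring react with the carbonyl. An aldehyde with no electron-withdrawing activation should still be a weak partner, and that weakness should show in the barrier. For the energy of reaction, the forecaster argued that two new sigma bonds should count in favour. It also reasoned that the lost stabilization of the furan ring and the lost carbonyl pi bond would pull the other way. The forecaster concluded that the step should end mildly downhill.

Now we need a convention: what follows is electronic energy at ωB97M-V/def2-TZVP on geometries from B3LYP-D3(BJ)/def2-SVP in the gas phase, with each barrier counted from the separated molecules, wherever nothing else is named. The calculation places the saddle point at a 19.0 kcal/mol barrier at ωB97M-V/def2-TZVP//B3LYP-D3(BJ)/def2-SVP in the gas phase, in electronic energy, above the separated molecules. As for the height of the climb, the blind forecast of 29.0 kcal/mol for the barrier in electronic energy above the separated molecules at ωB97M-V/def2-TZVP//B3LYP-D3(BJ)/def2-SVP in the gas phase was 10.0 kcal/mol too high.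

Let us walk through the kinds of energy from there. Zero-point energy is the vibrational energy that a molecule keeps even at absolute zero. Counting it, we have a 21.1 kcal/mol barrier at ωB97M-V/def2-TZVP//B3LYP-D3(BJ)/def2-SVP in the gas phase, in electronic energy with zero-point energy, above the separated molecules. Enthalpy gives a 20.1 kcal/mol barrier at ωB97M-V/def2-TZVP//B3LYP-D3(BJ)/def2-SVP in the gas phase, in enthalpy, above the separated molecules. On the next line of the board we write a 35.8 kcal/mol barrier at ωB97M-V/def2-TZVP//B3LYP-D3(BJ)/def2-SVP in the gas phase, in free energy (harmonic, 1 atm), above the separated molecules. Treating the low modes differently brings a 35.9 kcal/mol barrier at ωB97M-V/def2-TZVP//B3LYP-D3(BJ)/def2-SVP in the gas phase, in free energy (low modes after Grimme, 1 atm), above the separated molecules. Changing the standard state gives a 33.9 kcal/mol barrier at ωB97M-V/def2-TZVP//B3LYP-D3(BJ)/def2-SVP in the gas phase, in free energy (harmonic, 1 M), above the separated molecules. With both changes we reach a 34.0 kcal/mol barrier at ωB97M-V/def2-TZVP//B3LYP-D3(BJ)/def2-SVP in the gas phase, in free energy (low modes after Grimme, 1 M), above the separated molecules.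

Now we hold the geometries and vary the method. Keeping the structures of the saddle point and of the minima on both sides as B3LYP-D3(BJ)/def2-SVP gave them, the barrier in electronic energy above the separated molecules in the gas phase is 16.0 kcal/mol at B3LYP-D3(BJ)/def2-SVP, 24.4 kcal/mol at B3LYP/6-31G(d), 20.2 kcal/mol at M06-2X/def2-TZVP and 19.0 kcal/mol at ωB97M-V/def2-TZVP. Set against B3LYP-D3(BJ)/def2-SVP, B3LYP/6-31G(d)//B3LYP-D3(BJ)/def2-SVP raises the barrier, counted from the separated molecules, by 8.4 kcal/mol; both barriers are in electronic energy in the gas phase. For the other functional on our list, set against B3LYP-D3(BJ)/def2-SVP, M06-2X/def2-TZVP//B3LYP-D3(BJ)/def2-SVP raises the barrier, counted from the separated molecules, by 4.2 kcal/mol; both barriers are in electronic energy in the gas phase.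

Continuum solvent comes last. At B3LYP-D3(BJ)/def2-SVP, in electronic energy, a conductor-like polarizable continuum model of acetonitrile in place of the gas phase moves the barrier, counted from the separated molecules, by 0.0 kcal/mol: the two values count as about the same. Staying with that solvent, at B3LYP-D3(BJ)/def2-SVP, in electronic energy, the SMD (solvation model based on density) continuum model of acetonitrile in place of the gas phase moves the barrier, counted from the separated molecules, by 0.2 kcal/mol: the two values count as about the same. In the other solvent, at B3LYP-D3(BJ)/def2-SVP, in electronic energy, a conductor-like polarizable continuum model of toluene in place of the gas phase moves the barrier, counted from the separated molecules, by 0.1 kcal/mol: the two values count as about the same. On the same footing, at B3LYP-D3(BJ)/def2-SVP, in electronic energy, the SMD (solvation model based on density) continuum model of toluene in place of the gas phase moves the barrier, counted from the separated molecules, by 0.6 kcal/mol: the two values count as about the same.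

We finish with where the step leads. The geometry's own method gives a reaction energy of 3.8 kcal/mol at B3LYP-D3(BJ)/def2-SVP in the gas phase, in electronic energy, between the minima at the two ends of the path. The step shows a reaction energy of -2.6 kcal/mol at ωB97M-V/def2-TZVP//B3LYP-D3(BJ)/def2-SVP in the gas phase, in electronic energy, between the minima at the two ends of the path. We also note a reaction energy of -5.9 kcal/mol at ωB97M-V/def2-TZVP//B3LYP-D3(BJ)/def2-SVP in the gas phase, in electronic energy, between the separate, relaxed molecules of the two sides. The blind forecast of -7.0 kcal/mol for the reaction energy in electronic energy between the separate, relaxed molecules of the two sides at ωB97M-V/def2-TZVP//B3LYP-D3(BJ)/def2-SVP in the gas phase was 1.1 kcal/mol too low, which counts as a hit.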